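The 4-bromophenyl member is `O=[C:9]1[CH2:4][C@@:3](c2ccccc2)(c2ccc(Br)cc2)[O:1]1>>O=[C:9]=[O:1].Brc1ccc([C:3](c2ccccc2)=[CH2:4])cc1`; the 4-pyridyl member is `O=[C:9]1[CH2:4][C@:3](c2ccccc2)(c2ccncc2)[O:1]1>>O=[C:9]=[O:1].c1ccc([C:3](c2ccncc2)=[CH2:4])cc1`. The two reactions drawn here belong to one class: read from left to right, each is a loss of carbon dioxide from a beta-lactone ([2+2] cycloreversion to an alkene).

What stays the same in both reactions is the core of the reactant: a beta-lactone, a four-membered ring of three carbons and one oxygen, with a carbonyl group as part of the ring. Going round the ring, the ring oxygen O1 is bonded to the carbonyl carbon C9, C9 to the methylene carbon C4, C4 to the quaternary carbon C3, and C3 back to O1. In each reaction, C4-C9 breaks and C3-O1 breaks. The two ring bonds that remain are drawn differently in the products: C4-C3 rises to a double bond, and O1-C9 rises to a double bond.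

C3 carries a phenyl ring in both members. Its other aryl group is the one group that is changed: in the 4-bromophenyl member, a benzene ring with bromine on the carbon opposite the point of attachment; in the 4-pyridyl member, a pyridine ring with its nitrogen at that opposite position. This group sits directly on C3, one end of the breaking C3-O1 bond. The atom that differs, bromine or ring nitrogen, lies outside the reacting atoms.

Each reaction gives two molecules. One is carbon dioxide, built from C9, O1 and the carbonyl oxygen. The other is an alkene with a methylene end at C4 and the two aryl groups on C3.

Both members' barriers are counted from the reactant at its lowest located minimum; the level B3LYP-D3(BJ)/def2-SVP and the gas phase apply to every barrier here; one set of geometries, from B3LYP-D3(BJ)/def2-SVP, serves both kinds of energy, and the harmonic frequencies come from there too; at 1.0 kcal/mol or less a gap counts as too close to call; the free energies are for 298.15 K, each molecule taken as an ideal gas at 1 atm. The barriers in electronic energy are 27.2 kcal/mol for the 4-bromophenyl member and 29.2 kcal/mol for the 4-pyridyl member, a gap of 2.0 kcal/mol with the 4-bromophenyl member as the lower. In free energy the calculation gives 25.3 kcal/mol for the 4-bromophenyl member and 27.0 kcal/mol for the 4-pyridyl member: the 4-bromophenyl member has the lower barrier, by 1.7 kcal/mol. Between electronic energy and free energy the two barriers move by -1.9 kcal/mol (the 4-bromophenyl member) and -2.2 kcal/mol (the 4-pyridyl member); the gap, the 4-pyridyl member's barrier less the 4-bromophenyl member's, goes from +2.0 kcal/mol to +1.7 kcal/mol: a move of 0.3 kcal/mol. Over 196 counted pairs, made of 106 reactions of this class, the median size of a barrier's move is 3.1 kcal/mol, that of a gap's move 0.3 kcal/mol; 0.7 kcal/mol or less is the move of eight gaps in ten; of the 151 pairs whose gap is called in electronic energy, the order in free energy is the same in 142, the reverse in none and too close to call in 9; this pair is among those counted. When a further pair of the class is taken up, the gap in free energy is usually found within 0.7 kcal/mol of the gap in electronic energy; the barriers themselves move at least twice as far: 3.1 kcal/mol in the median against 0.3 kcal/mol; none of these numbers says how accurate the harmonic treatment is. This pair's gap moves by 0.3 kcal/mol, within the allowance of 0.7 kcal/mol; the pair's order holds: the 4-bromophenyl member has the lower barrier in electronic energy and in free energy.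

How often such an estimate holds was counted on some computed cases of the class; for further cases it may hold less often.

B3LYP-D3(BJ)/def2-SVP puts the electronic barriers too low: on the same geometries ωB97M-V/def2-TZVP gives 34.8 kcal/mol for the 4-bromophenyl member and 36.8 kcal/mol for the 4-pyridyl member.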